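In the ring of `CC[n:2]1[n:7][c:5](-c2ccc(C(=O)OC)cc2)[o:3][c:4]1=O` an ethyl group sits on N2, and a carbonyl oxygen stands on C4, outside the ring. C5 carries a benzene ring, and that benzene ring has a methyl ester group at the position opposite C5. N7 carries no group at all: its two neighbours are N2 and C5. The ring has five atoms, and going round it they come as N2, N7, C5, O3 and C4, which puts O3 between C4 and C5 and puts C4 between O3 and N2. The starting molecule is neutral, with no formal charge on any atom. Two bonds of this ring break in the step, C5-O3 and N2-C4, and the ring falls open into two molecules. C4 leaves with O3 and its carbonyl oxygen as carbon dioxide, `O=[C:4]=[O:3]`, and in that small molecule C4-O3 rises to a double bond. The other product is the open chain `CC[N-:2][N+:7]#[C:5]c1ccc(C(=O)OC)cc1`. In it C5-N7 is drawn as a triple bond, N7 bears a positive charge, and N2 bears a negative charge and keeps two bonds, one to N7 and one to the ethyl carbon.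

This reaction's class has a card (the numbers of one class's reactions, counted together), which rests on 47 reactions of our own computing; each is, as drawn, a loss of carbon dioxide from a 1,3,4-oxadiazol-2(3H)-one to a nitrile imine; they all start from a 3-methyl-1,3,4-oxadiazol-2-one with an aryl or hetaryl group at position 5, a 3-ethyl-1,3,4-oxadiazol-2-one with an aryl or hetaryl group at position 5, or a 5-methyl-1,3,4-oxadiazol-2-one with an aryl or hetaryl group on nitrogen 3. Electronic energies throughout, at ωB97M-V/def2-TZVP//B3LYP-D3(BJ)/def2-SVP in the gas phase; barriers are measured from the minimum at the reactant end of the path. From 58.5 kcal/mol to 62.3 kcal/mol run the middle eight tenths of the card's barriers; the median of all is 60.2 kcal/mol. With each member left out in turn, the median of the others misses its barrier by 1.3 kcal/mol on the mean and comes within two kcal/mol for 79% of them. The estimate for this reaction is 60.1 kcal/mol: the median of the members beside it. For this reaction the calculation gives a barrier of 61.3 kcal/mol. This barrier lies inside the span in which eight of ten of the card's barriers lie. The estimate stands 1.2 kcal/mol too low, which is about as large as the 1.3 kcal/mol that the card errs by on the mean. At the saddle point, C5-O3 spans 2.28 Å to 2.48 Å over the card's middle eight tenths, is estimated at 2.46 Å and calculated at 2.47 Å; N2-C4 spans 1.66 Å to 1.77 Å over the card's middle eight tenths, is estimated at 1.68 Å and calculated at 1.67 Å.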